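Let us begin with what the forecaster had on the table. It saw the structures, the bonds that change, the level, the medium and the question put to it. It saw no number from the calculation. You stand in the same place now, so look at the step as drawn: `c12[C@]([NH2+:9][C@@:7](OC(C)(C)C)([O-:11])Oc3ccccc3)(C(=O)Nc1ccc(c2)Br)Cc1ccccc1.[O:10]=[c:5]1[nH:2]cccc1>>C(c1ccccc1)[C@]1(C(Nc2c1cc(Br)cc2)=O)[NH:9][C@@:7](Oc1ccccc1)(OC(C)(C)C)[OH:11].[OH:10][c:5]1[n:2]cccc1`.

The change drawn is a proton relay via 2-pyridone that turns a zwitterionic tetrahedral adduct into the neutral one.

What can you read off the drawing? In the substrate, C7 carries three oxygens and N9. One of those oxygens is O11, which bears a formal negative charge. N9 bears a formal positive charge and holds H9. On its other side, N9 is joined to a ring carbon that carries a benzyl group. That carbon belongs to a five-membered ring fused to a benzene ring with a bromine on it. In the pyridone, N2 holds H2 and C5 carries O10. Two bonds form, O11-H2 and H9-O10, and two break, N9-H9 and N2-H2. On the product side both formal charges are gone, O11 holds the former H2, and the six-membered ring carries a hydroxyl group on C5.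

So what would you reason from that alone? The forecaster reasoned that the charge-separated reactant would be poorly stabilised in the gas phase. It expected the neutralising of the two charges to release a great deal of energy. It concluded that the transition state should come early. The forecaster judged the alkoxide to be the strongest base present. It reasoned that H2 should run ahead in a concerted but asynchronous relay. Charge building on O10 should then pull H9 from N9. The forecaster argued that the barrier should be mainly the cost of compressing the ring of atoms and moving the protons. It reasoned that H9 should sit closer to N9 at the transition state, with N9-H9 stretched. It expected H9-O10 to be short but clearly not a full bond.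

Now to the calculation.

The origin of both geometries and energies is the neural network potential OrbMol v2.

Barriers count from the minimum on the reactant side, in gas-phase free energy (low modes after Grimme, at 298 K and 1 atm); at the start of the path the molecules lie together as a single complex.

Take the energy of the whole step first. The calculation arrives at a -4.0 kcal/mol reaction energy between the path's two minima, where the products remain together as one complex.

And how high is the barrier? You get a barrier that comes to 1.4 kcal/mol. A single conformer and arrangement of the partners was followed, and a lower one may exist.

The blind forecast of 3.0 kcal/mol for the barrier lies 1.6 kcal/mol over the calculated value.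

Next, the geometry. Look at H2, the proton that N2 gives up and O11 receives. The bond that breaks shows an N2-H2 distance of 1.04 Å at the start of the path and N2-H2 measuring 1.10 Å at the saddle point. The bond that forms shows O11-H2 measuring 1.46 Å in the transition structure and O11-H2 measuring 1.00 Å at the path's product end.

Lengths are one measure, and bond orders are another. GFN2-xTB supplied the bond orders, of Wiberg's kind. What do they give for H2? You read N2-H2 with a bond order of 0.69 in the transition state and O11-H2 with a bond order of 0.20. Around C7, the saddle point has C7-O11 with a bond order of 1.24 and N9-C7 with a bond order of 0.80. On the pyridone there is O10-C5 with a bond order of 1.33.

That leaves H9, the proton that N9 gives up and O10 receives. Its two bonds carry N9-H9 with a bond order of 0.44 and H9-O10 with a bond order of 0.43. The guess that H2 would run ahead does not hold, as these two bonds show H9 further along.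

And their lengths? On the nitrogen side, the optimised structures have N9-H9 of length 1.05 Å at the reactant end of the path and N9-H9 measuring 1.29 Å at the transition state.

The forecast of 1.17 Å for N9-H9 is 0.12 Å shorter than the calculated value.

On the oxygen side, you find H9-O10 at 0.99 Å at the product end of the path and H9-O10 measuring 1.21 Å at the saddle.

The guess of 1.40 Å for H9-O10 is 0.19 Å longer than the calculated value. The potential approximates ωB97M-V with def2-TZVPD. A shift fitted to DFT on similar steps lowered the energy of the saddle point by three tenths of a kcal/mol.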